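A: Bonds to make and break in `Cc1co[c:7]([N:2]=[N+:6]=[N-:3])[n:4]1>>Cc1co[c:7]2[n:2][n:6][n:3][n:4]12`: N4-N3 has to be made, and no bond has to be broken.

B: Where do those two atoms stand in the reactant?

A: N4 is the ring nitrogen of the oxazole, bonded to C7 and to the ring carbon that bears the methyl group. N3 is the terminal nitrogen of the azide group. That group is attached to C7 through N2, with N6 in the middle of the chain.

B: What does joining the two make?

A: Walk from N4 round to N3: C7, then N2, then N6. Joining the ends closes a ring of five atoms, C7, N2, N6, N3 and N4, which is one carbon and four nitrogens. The oxazole ring stays, and it shares the C7-N4 bond with the new ring.

B: The azide carries formal charges as drawn, a plus on N6 and a minus on N3. What becomes of them?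

A: Those formal charges are absent from the product, which is drawn neutral at every atom.

B: And the bonds along the chain?

A: C7-N2 is drawn single in the reactant and gains double-bond character. N2-N6 and N6-N3 are drawn double in the reactant and lose double-bond character.

B: Does anything change at the methyl group or at the ring oxygen?

A: No bond at either of them changes. The methyl group stays on its ring carbon, and the oxygen stays bonded to C7.

B: How high is the barrier to closing N4-N3?

A: Energies are electronic, at B3LYP-D3(BJ)/def2-SVP; the barrier is counted from the minimum at the reactant end of the path; each number in a solvent rests on single points at the gas-phase geometries and is set against the gas phase; 0.5 kcal/mol or less counts as about the same. The calculation gives this closure a barrier of 28.8 kcal/mol in the gas phase.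

B: The conductor-like model lowers the barrier by 1.0 kcal/mol in acetonitrile and lowers it by 0.5 kcal/mol in toluene: the second counts as about the same as in the gas phase.

A: SMD lowers the barrier by 2.0 kcal/mol in acetonitrile and lowers it by 1.3 kcal/mol in toluene.

B: For acetonitrile SMD leaves the barrier 1.0 kcal/mol below the conductor-like model's, the larger of the two gaps between the models.

A: Charges are IAO charges. The labelled atoms are C7 and N4 of the oxazole ring and N2, N6 and N3 of the azide group, and the bonds that change at them are N4-N3, C7-N2, N2-N6, N6-N3 and C7-N4.

B: At the transition state the labelled atoms bear 0.37 e less charge, signs aside, than at the reactant end of the path.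

A: Of every 100 steps computed alike whose labelled atoms bear over 0.10 e less charge, signs aside, at the transition state, acetonitrile in the conductor-like model lowers the barrier in 31, leaves it about the same in 36 and raises it in 33: this step is one of the 31 with the lower barrier; in SMD acetonitrile lowers this step's barrier.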